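Two adjacent carbons carry the reacting groups in `N[N:5](O)[CH2:8][CH:2](N)[OH:9]>>N[N:5](O)[CH:2](N)[CH2:8][OH:9]`: C2 is a methine carbon bearing an amino group and the hydroxyl oxygen O9, and C8 is a methylene carbon bearing N5, a nitrogen that itself holds an amino group and a hydroxyl group. Sorted by what happens to the bonds, this step stands with steps that start from one molecule, from two public data sets, recomputed alike, in which likewise a carbon-nitrogen bond forms, a carbon-oxygen bond forms, a carbon-nitrogen bond breaks and a carbon-oxygen bond breaks. In the steps of one class the same bonds change and the same ones share an atom; the members have at most 10 non-hydrogen atoms. Reactant and product are isomers, each an acyclic, neutral molecule of seven non-hydrogen atoms with single bonds alone. Four bonds change, all of them among C2, C8, N5 and O9. C2-O9 breaks and C8-N5 breaks, while C2-N5 forms and C8-O9 forms, so that N5 and O9 trade carbons across the pair. At the saddle point these reacting atoms make up a ring of four atoms. The product `N[CH:2]([CH2:8][OH:9])[N:5](N)O` has two nitrogens on C2, its amino group and N5, and C8 is now the methylene carbon of a primary alcohol, bearing O9 as its hydroxyl oxygen. Both barriers are electronic energies in the gas phase, counted from the minimum at the reactant end of the path, on geometries from B3LYP-D3(BJ)/def2-SVP. 93.1 kcal/mol at M06-2X/def2-TZVP, 89.5 kcal/mol at ωB97M-V/def2-TZVP: this step's barrier moves by -3.6 kcal/mol between the two. Among the 107 steps of its class computed alike the median move is -2.1 kcal/mol; between -3.6 kcal/mol and -0.8 kcal/mol lie eight of ten: this step lies at the lower edge of that span. In eight of ten or more of these steps the class's median, added to the barrier at M06-2X/def2-TZVP, gave the barrier at ωB97M-V/def2-TZVP to within 1.5 kcal/mol: on a next step of the class computed alike allow for that much. This step's own barriers, 93.1 kcal/mol at M06-2X/def2-TZVP and 89.5 kcal/mol at ωB97M-V/def2-TZVP, differ by 3.6 kcal/mol; the sum with the median, 91.0 kcal/mol, is 1.5 kcal/mol off, within the allowance. This step is itself among the 107 steps counted.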